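What happens, bond by bond, when the alkene and the peracid of this step meet?

Start with what sits on the reacting atoms in the drawing: `C/[CH:5]=[CH:3]/c1ccccc1F.C[C:7](=[O:8])[O:1][OH:4]>>C[C@H:5]1[C@H:3](c2ccccc2F)[O:4]1.C[C:7]([OH:8])=[O:1]`. On the alkene, C5 bears a methyl group and one hydrogen, and C3 bears one hydrogen and a benzene ring; that ring carries a fluorine on the carbon next to the one bonded to C3. On the peracid, O4 bears H4 and is bonded to O1, and O1 is bonded to C7, a carbonyl carbon with O8 as its oxygen and a methyl group as its other substituent. As drawn, from left to right, this step is an epoxidation of an alkene by a peracid (the Prilezhaev reaction).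

The left side holds two molecules: the alkene `C/[CH:5]=[CH:3]/c1ccccc1F`, with C5 and C3 joined by a double bond, and the peracid `CC(=O)OO`. The right side holds two as well. One is the epoxide `C[C@@H]1O[C@H]1c1ccccc1F`, whose ring has three members, two carbons and one oxygen. The other is the carboxylic acid `CC(=O)O`.

Now the bonds. O4 leaves O1, and the O4-O1 bond is gone. O4 is bonded instead to both alkene carbons through the new bonds C5-O4 and C3-O4, and C5-C3 drops to a single bond. H4 leaves O4 as well: O4-H4 breaks, H4 passes to O8, and H4-O8 forms. In the same step, C7-O8 drops to a single bond and O1-C7 rises to a double bond.

The two levels differ in how the energy is computed, not in the structures: the geometries are those of B3LYP-D3(BJ)/def2-SVP; electronic energies in the gas phase are used throughout; each reaction energy is taken between the separate, relaxed molecules of the two sides. This step's reaction energy is -54.1 kcal/mol at M06-2X/def2-TZVP and -51.3 kcal/mol at ωB97M-V/def2-TZVP: a shift of +2.8 kcal/mol. For this class (503 counted steps), the median shift is +3.1 kcal/mol, with eight of ten between +2.5 kcal/mol and +3.8 kcal/mol; this step, one of those counted, lies inside that span. For a further step in this class, the reaction energy at ωB97M-V/def2-TZVP is estimated as the one at M06-2X/def2-TZVP plus 3.1 kcal/mol, give or take 0.7 kcal/mol (how far that span reaches from its median); what the margin covers is the shift's spread among the counted steps, not the error of either level. Worked on this step, -54.1 kcal/mol plus 3.1 kcal/mol makes -51.0 kcal/mol, against -51.3 kcal/mol at ωB97M-V/def2-TZVP; the two values lie 0.3 kcal/mol apart, inside the margin.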